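`COc1ccccc1[C:3]1=[CH:8][C@H:5](C)[C:7](=[O:4])[CH2:9]1>>COc1ccccc1[C:3](/[CH:8]=[CH:5]/C)=[CH2:9].[C-:7]#[O+:4]`

`C[C@H:5]1[CH:8]=[C:3](C=O)[CH2:9][C:7]1=[O:4]>>C/[CH:5]=[CH:8]/[C:3](C=O)=[CH2:9].[C-:7]#[O+:4]`

The two reactions shown share their class: either one, taken from left to right as drawn, is a cheletropic loss of carbon monoxide from a cyclic ketone to a diene.

The single change between the two structures is the group on C3: a 2-methoxyphenyl ring in the 2-methoxyphenyl member, a formyl group in the formyl member. The left-hand side of each reaction is one molecule, a ketone with a five-membered ring. That ring runs through C3, C8, C5, C7 and C9, with O4 on C7 and a methyl group on C5. The right-hand side of each reaction is two molecules: an open-chain diene that holds C9, C3, C8 and C5, and carbon monoxide, made up of C7 and O4. In both members, two bonds break, C5-C7 and C9-C7, and C7 leaves the ring skeleton with O4. No bond joins two atoms on the right-hand side that stood unbonded on the left-hand side. C5-C8 rises to a double bond, C3-C9 rises to a double bond, C8-C3 drops to a single bond, and C7-O4 rises to a triple bond. The changed group is bonded directly to C3 on both sides. C3 is thus an atom whose bonds change, through C8-C3 and C3-C9; it belongs to neither broken bond and stands next to C9, one end of C9-C7. On the left-hand side the group sits on a ring carbon; on the right-hand side it sits on the inner diene carbon C3.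

Right-hand side less left-hand side, taken between the separate, relaxed molecules of the two sides: that is either member's reaction energy; neither the kind of energy nor the medium changes: each number is an electronic reaction energy in the gas phase; at neither level is a structure relaxed again: reactants and products stand as optimised at B3LYP-D3(BJ)/def2-SVP; a difference of 1.0 kcal/mol or less is too close to call; above that, the lower reaction energy is the more negative or less positive one. At B3LYP-D3(BJ)/def2-SVP, 30.8 kcal/mol is computed as the reaction energy of the 2-methoxyphenyl member, 28.5 kcal/mol as that of the formyl member; the two differ by 2.3 kcal/mol, with the formyl member the lower. At ωB97M-V/def2-TZVP the 2-methoxyphenyl member shows a reaction energy of 24.8 kcal/mol, the formyl member one of 24.5 kcal/mol; the two differ by 0.3 kcal/mol: too close to call. On paper, the formyl member's reaction forwards and the 2-methoxyphenyl member's backwards add up to an exchange, whose energy is the formyl member's reaction energy less the 2-methoxyphenyl member's. The step from B3LYP-D3(BJ)/def2-SVP to ωB97M-V/def2-TZVP changes the reaction energy of the 2-methoxyphenyl member by -6.0 kcal/mol and that of the formyl member by -4.0 kcal/mol; with its sign, the difference is -2.3 kcal/mol before and -0.3 kcal/mol after the change, 2.0 kcal/mol apart. Within the class (320 counted pairs from 264 reactions), 0.5 kcal/mol is the median size of a difference's change, 4.5 kcal/mol that of a reaction energy's shift; in eight pairs out of ten the change is 1.1 kcal/mol or less; a lower member can be named at B3LYP-D3(BJ)/def2-SVP in 192 pairs: at ωB97M-V/def2-TZVP the same member is lower in 148, the other in none, and the call is too close in 44; that count includes this pair. Given a further pair from this class, the difference at B3LYP-D3(BJ)/def2-SVP is kept as the estimate at ωB97M-V/def2-TZVP, with 1.1 kcal/mol either way covering eight cases out of ten; in 148 of the 192 ranked pairs the lower member stays the same; single reaction energies are shifted at least twice as much, 4.5 kcal/mol against 0.5 kcal/mol in the median; the counts compare one setting with the other and give no verdict on either level. For this pair the rule is off by 2.0 kcal/mol, a miss outside the 1.1 kcal/mol that covers eight pairs in ten; the formyl member lies lower at B3LYP-D3(BJ)/def2-SVP, while at ωB97M-V/def2-TZVP no lower member can be named.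

How often such an estimate holds was counted on some computed cases of the class; for further cases it may hold less often.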